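Which bonds change when this ammonium ylide gives an alkene and a tertiary amine, and what is the barrier of the step? In `C[N+:3](C)([CH2:4][CH3:2])[CH-:9]c1ccoc1` the positively charged nitrogen N3 carries two methyl groups, an ethyl group made up of C4 and C2, and the negatively charged carbon C9. C9 bears one hydrogen and a furan ring, attached at a ring carbon that is not bonded to the ring oxygen. C4 is a methylene carbon on N3, and C2 is a methyl carbon whose hydrogens include H2. The reaction as drawn is `C[N+:3](C)([CH2:4][CH3:2])[CH-:9]c1ccoc1>>[CH2:2]=[CH2:4].C[N:3](C)[CH2:9]c1ccoc1`. As drawn, from left to right, this step is an alpha',beta elimination of a free ammonium ylide over five centres, the ylide carbon taking the beta hydrogen, giving an alkene and a tertiary amine. The reacting atoms make up a chain: H2 on C2, C2 on C4, C4 on N3, N3 on C9. H2-C9 forms, H2-C2 breaks and C4-N3 breaks, and C2-C4 rises to a double bond. The products are `[CH2:2]=[CH2:4]`, two methylene ends joined by that new double bond, and `C[N:3](C)[CH2:9]c1ccoc1`, in which N3 is a neutral nitrogen and the uncharged C9 bears two hydrogens, the former H2 being the new one. Measured from the reactant at its lowest located minimum, the two barriers share one level, B3LYP-D3(BJ)/def2-SVP in the gas phase, which also gave geometries and harmonic frequencies; in this class one molecule passes through the saddle point. The zero-point energy is the vibrational energy left at absolute zero; the saddle point's share less the starting point's is added to the electronic barrier. For this step the calculation gives 7.4 kcal/mol in electronic energy and 4.2 kcal/mol with zero-point energy: its correction is -3.2 kcal/mol. 35 steps of the class are counted: their median correction is -3.2 kcal/mol, and four of five run from -4.0 kcal/mol to -1.6 kcal/mol; this step's correction lies inside that range. To estimate a further step of this class, take 3.2 kcal/mol off its electronic barrier and expect to be within 1.6 kcal/mol, as for at least four in five counted steps. On this step the rule predicts 4.2 kcal/mol, the calculation finds 4.2 kcal/mol, 0.0 kcal/mol away, inside the margin. B3LYP-D3(BJ)/def2-SVP puts this step's electronic barrier too low: on the same geometries ωB97M-V/def2-TZVP gives 18.2 kcal/mol.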